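`C[C:5](C)([N:6]([C:2](=[O:1])[CH2:4]N1Cc2ccc(-c3nc(NC4CCOCC4)ncc3Cl)cc2C1=O)[CH3:3])[CH3:7]`

The part that moves is the bond C2-N6 in this molecule: `C[C:5](C)([N:6]([C:2](=[O:1])[CH2:4]N1Cc2ccc(-c3nc(NC4CCOCC4)ncc3Cl)cc2C1=O)[CH3:3])[CH3:7]`. Both geometries and energies stem from OrbMol v2, which is a neural network potential. C2 is a carbonyl carbon; it carries the oxygen O1 and the methylene carbon C4. N6 carries the methyl carbon C3 and C5, the central carbon of a tert-butyl group, and C7 is one of the methyl carbons on C5. Beyond C4 lies the nitrogen of a lactam ring fused to a benzene ring, and that benzene ring bears a pyrimidine ring with a chlorine atom and an amino link to a tetrahydropyran ring. All of this stays at the far end of the methylene arm. The motion is a rotation about the bond from carbon to nitrogen of a tertiary amide.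

The drawing leaves several things open. Which group on N6 holds the side of O1 at each end of the turn? Do both groups pass the oxygen on the same face? Does N6 keep its three bonds in one plane, or does it fold on the way? What happens to C2-N6 and C2-O1 midway? Do neighbouring bonds take part? How much energy does the passage need, and do the two ends lie level?

The ends come first. The side of O1 is held by C5 in the first minimum and by C3 in the second minimum. The torsion angles then trace the path. At the saddle point the torsion angle O1-C2-N6-C3 comes to 72°; it is about 170° in the first minimum and about -10° in the second minimum. The torsion angle O1-C2-N6-C5 passes from about 0° in the first minimum to -60° at the transition state and to about 170° in the second minimum. At the transition state both groups on N6 lean toward O1, one on each face of the carbonyl plane.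

The bonds and angles around the moving pair come next. In the first minimum C2-N6 is 1.36 Å, at the transition state 1.43 Å, in the second minimum 1.36 Å. In the first minimum the sum of the three bond angles at N6 is 359°, at the transition state about 340°, in the second minimum 360°. C2-O1 runs from 1.22 Å through 1.20 Å in the transition state to 1.23 Å.

The neighbouring bonds complete the picture. At the transition state C2-C4 measures 1.52 Å; it is 1.54 Å in the first minimum and 1.53 Å in the second minimum. A turn about C2-C4 comes with the motion. The atoms C3, N6, C5 and C7 define the last angle. At the saddle point the dihedral angle C3-N6-C5-C7 comes to -56°; it is about -105° in the first minimum and about -75° in the second minimum. N6-C5 turns as well on the way. OrbMol v2 was built to copy ωB97M-V/def2-TZVPD.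

With the shape settled, the energies remain. Gas-phase electronic energy is meant, measured from the starting form, save where noted. The passage has a 10.8 kcal/mol barrier in electronic energy. The path started from one initial conformer. The second minimum sits 4.1 kcal/mol above the first in electronic energy. The same saddle point gives 6.7 kcal/mol in electronic energy for the reverse step. The forward step has a barrier of 10.1 kcal/mol in free energy (298 K, one atmosphere, low modes treated after Grimme). The free energy of the step at 298 K comes to 5.3 kcal/mol. Just one of the two paths over the top was followed.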